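`Fc1ccccc1CC[S@H+:3][SiH2-:9]>>Fc1ccccc1CC[S:3][SiH3:9]`

`C1CCC(CC[S@@H+:3][SiH2-:9])C1>>C1CCC(CC[S:3][SiH3:9])C1`

Taken from left to right as drawn, each of the two reactions is a shift of a hydrogen from sulfur to silicon in the Lewis adduct of a silylene with a single thiol molecule, the second half of the insertion into the S-H bond, computed in the gas phase.

Both the 2-fluorophenyl member and the cyclopentyl member carry a chain of two methylene carbons ending at sulfur S3, and the whole change takes place at that sulfur and the silicon Si9 bonded to it. On the left-hand side of each reaction, S3 has three bonds: to the chain, to Si9 and to hydrogen H3. It bears a formal plus charge, and Si9, with two hydrogens of its own, bears a formal minus charge. On the right-hand side both formal charges are gone: S3 has two bonds, to the chain and to Si9, and Si9 has three hydrogens, the former H3 among them. Si9-H3 is the new bond, and S3-H3 is lost. The one group that differs stands at the other end of the chain. In the 2-fluorophenyl member it is a benzene ring with a fluorine on the ring carbon next to the one bearing the chain; in the cyclopentyl member it is a saturated ring of five carbons, joined to the chain through one of them. On both sides of each reaction, two methylene carbons separate this group from S3.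

One definition serves both members: right-hand side less left-hand side, taken between the reactant and the product, each at its lowest located minimum; two reaction energies within 1.0 kcal/mol of each other are too close to call; otherwise the more negative one is named as the lower; the four numbers rest on the structures optimised at B3LYP-D3(BJ)/def2-SVP; only the level changes; the reaction energies stay electronic and in the gas phase.

At M06-2X/def2-TZVP the reaction energy of the 2-fluorophenyl member is -42.1 kcal/mol and that of the cyclopentyl member -45.0 kcal/mol: a difference of 2.9 kcal/mol, and the cyclopentyl member lies lower.

At ωB97M-V/def2-TZVP, -41.5 kcal/mol is computed as the reaction energy of the 2-fluorophenyl member, -44.2 kcal/mol as that of the cyclopentyl member; the cyclopentyl member's reaction energy is the lower of the two, by 2.7 kcal/mol.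

Run the cyclopentyl member's reaction forwards and the 2-fluorophenyl member's backwards, on paper: the energy of that exchange is the cyclopentyl member's reaction energy less the 2-fluorophenyl member's.

Putting ωB97M-V/def2-TZVP in place of M06-2X/def2-TZVP shifts the 2-fluorophenyl member's reaction energy by +0.6 kcal/mol and the cyclopentyl member's by +0.8 kcal/mol; with its sign, the difference is -2.9 kcal/mol before and -2.7 kcal/mol after the change, 0.2 kcal/mol apart.

For this class the count runs over 123 pairs, which draw on 117 reactions: the median sizes are 0.6 kcal/mol for the shift of a reaction energy and 0.1 kcal/mol for the change of a difference; in eight pairs out of ten the change stays at 0.3 kcal/mol or less; ranking is possible at M06-2X/def2-TZVP for 66 pairs: at ωB97M-V/def2-TZVP the ranking comes out the same in 60, opposite in none, too close to call in 6; this pair is one of the pairs counted for the class.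

Looking ahead to the next pair of this class, take the difference as it stands at M06-2X/def2-TZVP and use that value at ωB97M-V/def2-TZVP: eight pairs out of ten stay within 0.3 kcal/mol; of the 66 ranked pairs the ranking survives in 60; one reaction energy alone shifts by 0.6 kcal/mol in the median, at least double the 0.1 kcal/mol of a difference; the 0.3 kcal/mol reflects how the differences scatter, not how accurate either level is.

Held against that rule, this pair's difference changes by 0.2 kcal/mol, within the rule's 0.3 kcal/mol; the ranking is the same both times: the cyclopentyl member lies lower at M06-2X/def2-TZVP and at ωB97M-V/def2-TZVP.

How often such an estimate holds was counted on some computed cases of the class; for further cases it may hold less often.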